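Two bonds have to change in `CC(C)C[C:4](c1ccccc1)=[O+:2][BH3-:7]>>CC(C)C[C@@H:4](c1ccccc1)[O:2][BH2:7]`: H7-C4 forms and B7-H7 breaks. The step drawn here, read from left to right, is a hydride shift from boron to carbon in the Lewis adduct of a borane and a carbonyl compound.

What is the molecule on the left? Boron B7 carries three hydrogens, H7 among them, and a formal negative charge. It is bonded to O2, which carries a formal positive charge and is doubly bonded to C4. Besides O2, carbon C4 bears a phenyl ring and an isobutyl group.

What is the molecule on the right? It is a borane with one oxygen substituent. B7 has three neighbours, two hydrogens and O2, and O2 is singly bonded to C4. Both formal charges are gone.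

What happens at the reacting atoms? H7 passes from B7 to C4, and C4-O2 drops to a single bond. C4 goes from three neighbours to four: H7, O2, the phenyl ring and the isobutyl group. These four substituents are all different, and the product is drawn as one enantiomer, with a defined configuration at C4.

By reaction energy is meant the difference between the reactant and the product, each at its lowest located minimum; only the level of the energy changes: the geometries are those of B3LYP-D3(BJ)/def2-SVP; the energies are electronic, in the gas phase. From M06-2X/def2-TZVP to ωB97M-V/def2-TZVP this step's reaction energy goes from -33.7 kcal/mol to -32.1 kcal/mol; that is a shift of +1.6 kcal/mol. Among the 253 steps counted for this class, the same change of level shifts the reaction energy by +2.2 kcal/mol in the median, by +1.8 kcal/mol to +2.6 kcal/mol in eight of ten; this step, one of those counted, lies under that span. On a further step of the class, the reaction energy at ωB97M-V/def2-TZVP is estimated as the one at M06-2X/def2-TZVP plus 2.2 kcal/mol; the margin is 0.4 kcal/mol, as far as that span reaches from the median; such a margin covers the move from one level to the other and says nothing of the error left at the second. On this step: -33.7 kcal/mol plus 2.2 kcal/mol gives -31.5 kcal/mol; at ωB97M-V/def2-TZVP the calculation gives -32.1 kcal/mol; the difference, 0.6 kcal/mol, is outside the margin.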